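Notes to self on the fork in `Br/[CH:7]=[CH:5]/[CH:8]=[CH2:4].C[N:6]=[O:1]>>C[N:6]1[C@H:7](Br)[CH:5]=[CH:8][CH2:4][O:1]1`. Start with what the drawing shows. The diene `Br/[CH:7]=[CH:5]/[CH:8]=[CH2:4]` carries bromine on C7, one end of the four-carbon chain, while the other end, C4, is a plain methylene. The partner `C[N:6]=[O:1]` has a methyl group on N6, and O1 bears nothing. Either way a six-membered ring closes, the N6-O1, C5-C7 and C4-C8 bonds drop to single bonds, and C5-C8 rises to a double bond. The two regiochemistries differ in which hetero atom meets which end. On the ortho paths C7-N6 forms and C4-O1 forms, giving `C[N:6]1[O:1][CH2:4][CH:8]=[CH:5][C@H:7]1Br`. On the meta path C4-N6 forms and C7-O1 forms, giving `CN1CC=C[C@@H](Br)O1`. The ortho bonding pattern comes in an exo and an endo version; the meta one is followed here as endo only.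

What would one guess from the structures alone? The forecaster reasoned that bromine on C7 should push electron density toward C4. It mistook O1 for the electrophilic end, which in a nitroso group is the nitrogen, and so thought that O1 should pair with C4 and N6 with C7. The forecaster argued that this pairing should put both ortho barriers below the meta one. Between the two ortho approaches, the forecaster expected that exo would keep the methyl group on N6 out of the way of the diene and of the bromine, and that exo ortho should therefore sit below endo ortho.

For the energies, barriers are counted from the separated molecules; unless something else is named they are given in electronic energy, in the gas phase, at ωB97M-V/def2-TZVP//B3LYP-D3(BJ)/def2-SVP. On the ranking: the blind forecast that the barriers would rise in the order the exo ortho path, the endo ortho path and the endo meta path does not hold: in rising order of the barrier in electronic energy above the separated molecules at ωB97M-V/def2-TZVP//B3LYP-D3(BJ)/def2-SVP in the gas phase: the endo meta path, 13.2 kcal/mol, and the endo ortho path, 13.7 kcal/mol, about the same; the exo ortho path, 21.9 kcal/mol.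

Now each saddle point in turn, exo ortho to begin with. The optimised structure has 1.95 Å for C7-N6 and 2.18 Å for C4-O1 at the transition state of the exo ortho path. A convention for the next numbers: the bond orders are of Wiberg's kind, in the IAO basis, at B3LYP-D3(BJ)/def2-SVP. In those terms C7-N6 has covered 40% of the way to its product bond order at the transition state of the exo ortho path, and C4-O1 has covered 33% of the way to its product bond order.

The endo meta path comes next. Its saddle point shows 1.95 Å for C4-N6 and 2.60 Å for C7-O1 at the transition state of the endo meta path. Here C4-N6 has covered 43% of the way to its product bond order, while C7-O1 has covered 12% of the way to its product bond order. As for the sequence, at the transition state of the endo meta path, C4-N6 is further along than C7-O1.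

Then endo ortho. The geometry comes out with 1.92 Å for C7-N6 and 2.57 Å for C4-O1 at the transition state of the endo ortho path. By bond order C7-N6 has covered 44% of the way to its product bond order, and C4-O1 has covered 16% of the way to its product bond order. Likewise at the transition state of the endo ortho path, C4-O1 is less advanced than C7-N6.

One thing to remember about where the saddle points sit: the transition state is early in all three paths. What about the product side? The calculation places the three, in rising order of the reaction energy in electronic energy between the separate, relaxed molecules of the two sides at ωB97M-V/def2-TZVP//B3LYP-D3(BJ)/def2-SVP in the gas phase: the endo ortho path, -40.1 kcal/mol, and the exo ortho path, -40.1 kcal/mol, and the endo meta path, -39.2 kcal/mol, about the same.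

Back to the barriers, pair by pair. For exo ortho against endo meta, the barrier in electronic energy above the separated molecules at ωB97M-V/def2-TZVP//B3LYP-D3(BJ)/def2-SVP in the gas phase of the exo ortho path lies 8.7 kcal/mol above that of the endo meta path. For the two endo paths, the barrier in electronic energy above the separated molecules at ωB97M-V/def2-TZVP//B3LYP-D3(BJ)/def2-SVP in the gas phase of the endo ortho path and that of the endo meta path lie 0.5 kcal/mol apart, which counts as about the same. Verdict to carry forward: the endo meta path and the endo ortho path lie too close to name a winner.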